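Start with the bonds you have to make and break, and read them off the labels in `C[C:3]1=[C:7](C#N)[C@H:8]2[CH2:6][CH2:11][C@@H:4]1[C:9](C#N)=[CH:1]2>>C[c:3]1[cH:4][c:9](C#N)[cH:1][cH:8][c:7]1C#N.[CH2:11]=[CH2:6]`.

As drawn, from left to right, this step is a retro-Diels-Alder loss of an alkene from a bicyclooctadiene to an arene.

What do you have on the left? The reactant `C[C:3]1=[C:7](C#N)[C@@H:8]2[CH:1]=[C:9](C#N)[C@H:4]1[CH2:11][CH2:6]2` is a bicyclic molecule with bridgeheads C8 and C4, joined by three two-carbon bridges: C7 and C3, C1 and C9, C6 and C11. Which bonds are gone on the right? C8-C6 and C4-C11 break, and the bridge of C6 and C11 stands on the right as ethene, `[CH2:11]=[CH2:6]`. Which bonds are new? You find no bond between atoms that were apart on the left: C11-C6 rises to a double bond, and C8-C1, C8-C7, C9-C4 and C4-C3 gain double-bond character. C1-C9 and C3-C7, drawn double on the left, are ring bonds of the arene `C[c:3]1[cH:4][c:9](C#N)[cH:1][cH:8][c:7]1C#N`, a six-membered ring of C3, C4, C9, C1, C8 and C7. What sits at the reacting atoms? C8 and C4 each carry one hydrogen, and C6 and C11 are methylene carbons. On the neighbouring atoms, C3 bears a methyl group, C7 and C9 each bear a cyano group, and C1 bears a hydrogen.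

One set of geometries, optimised at B3LYP-D3(BJ)/def2-SVP, serves both levels; reaction energies are differences between the separate, relaxed molecules of the two sides; electronic energies in the gas phase are used throughout.

From M06-2X/def2-TZVP to ωB97M-V/def2-TZVP this step's reaction energy goes from 4.8 kcal/mol to 7.8 kcal/mol; the shift is +3.0 kcal/mol.

Among the 174 steps counted for this class, the median shift is +3.3 kcal/mol and eight of ten fall between +2.9 kcal/mol and +3.8 kcal/mol; among those counted, this step lies inside that span.

For a further step in this class, add 3.3 kcal/mol to the value at M06-2X/def2-TZVP, and the result estimates that step's reaction energy at ωB97M-V/def2-TZVP, allowing 0.5 kcal/mol, as far as that span reaches from the median; the margin tells how well the one level can stand in for the other in this class, not how accurate either is.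

This step by the rule: 4.8 kcal/mol plus 3.3 kcal/mol comes to 8.1 kcal/mol, where ωB97M-V/def2-TZVP gives 7.8 kcal/mol; the difference, 0.3 kcal/mol, is inside the margin; the rule aside, 3.0 kcal/mol separates the value at M06-2X/def2-TZVP from the value at ωB97M-V/def2-TZVP.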